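Five atoms make up the ring in which the bonds change in `COC(=O)C[N+:9](=[CH2:3])[O-:5].Fc1c(F)c(F)c([C:8]#[CH:6])c(F)c1F>>COC(=O)C[N:9]1[CH2:3][CH:6]=[C:8](c2c(F)c(F)c(F)c(F)c2F)[O:5]1`: C3, N9 and O5 on the one side, C6 and C8 on the other. As drawn, from left to right, this step is a 1,3-dipolar cycloaddition of a nitrone to an alkyne. In the nitrone, C3 is a methylene end joined to N9 by a double bond. N9 bears a formal positive charge and O5 a formal negative charge, and the third substituent on N9 is a methylene group that leads to a methyl ester. In the alkyne, C6 and C8 are the two carbons of the triple bond. C6 carries a hydrogen, and C8 carries a pentafluorophenyl ring. The drawing pairs the ends of the two partners: C3 goes to C6, and O5 goes to C8. Two bonds form, C3-C6 and O5-C8. C3-N9 drops to a single bond, and C6-C8 goes from a triple to a double bond. N9-O5 is drawn single on both sides. In the product, N9 keeps its ester side chain, the formal charges are gone, and C6-C8 is the double bond of the ring, with the pentafluorophenyl ring on C8 next to O5.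

For the path itself, unless something else is named, an energy here is an electronic energy at B3LYP-D3(BJ)/def2-SVP in the gas phase and a barrier is counted from the complex of the two partners. In addition, bond orders are Wiberg bond orders in the IAO basis and charges are IAO charges. Where does the transition state lie? The transition state is reached at 36% of the stretch of the path in which the bonds change. The atoms to look at there are C3 with C6, and O5 with C8. Once 36% of the stretch of the path in which the bonds change lies behind, the electronic energy at B3LYP-D3(BJ)/def2-SVP in the gas phase has come to 13.8 kcal/mol above the complex of the two partners; C3-C6 measures 2.11 Å (bond order 0.38), O5-C8 measures 2.29 Å (0.22). The climb to this point comes out as a 13.8 kcal/mol barrier at B3LYP-D3(BJ)/def2-SVP in the gas phase, in electronic energy, above the complex of the two partners. Beside it stands a 16.5 kcal/mol barrier at ωB97M-V/def2-TZVP//B3LYP-D3(BJ)/def2-SVP in the gas phase, in electronic energy, above the complex of the two partners. How far have the bond changes come there? Judged by how far the bond changes have come at the transition state, 30% on average (under 40% early, over 60% late), the transition state is early; the per cent of the stretch says where it lies on the way, which is another measure. Which of the two new bonds has come further at that point? At the transition state, C3-C6 is further along than O5-C8. Do C3-C6 and O5-C8 change together, or one after the other? Along the path C3-C6 changes before O5-C8. In numbers, C3-C6 is half changed at 43% of the stretch of the path in which the bonds change, and O5-C8 is half changed at 65% of that stretch. The path runs in one stage. Then C3-C6 and O5-C8 are the bonds to read again. Once 74% of the stretch of the path in which the bonds change lies behind, the electronic energy at B3LYP-D3(BJ)/def2-SVP in the gas phase has come to 7.9 kcal/mol below the complex of the two partners; C3-C6 measures 1.59 Å (bond order 0.92), O5-C8 measures 1.88 Å (0.63). At 74% of that stretch the path is not yet at its end: the energy there lies 34.8 kcal/mol above the minimum at the product end of the path. The step has a -42.7 kcal/mol reaction energy at B3LYP-D3(BJ)/def2-SVP in the gas phase, in electronic energy, between the minima at the two ends of the path.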